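Bonds to track in `Cc1ccc([C:3]2([C:1](=[O:4])[N-:8][Br:9])CC2)cc1>>Cc1ccc([C:3]2([N:8]=[C:1]=[O:4])CC2)cc1.[Br-:9]`: C3-N8 forms, C3-C1 breaks, N8-Br9 breaks.

As drawn, from left to right, this step is a Hofmann rearrangement of an N-haloamide anion to an isocyanate and a halide ion.

Now the surroundings of those atoms. The reactant carries a three-membered carbon ring and a benzene ring with a methyl group on it. C3 belongs to the three-membered ring and also bears the aryl group, so the carbon that changes partners is a quaternary centre. C1 is the carbonyl carbon, double-bonded to O4 and singly bonded to N8. N8 carries the formal negative charge and also holds Br9. On the product side C3 sits on N8, C1-N8 rises to a double bond, and Br9 has left as the bromide ion.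

Open questions for later me: does Br9 leave while C3 is still on C1? Does C3 reach N8 while Br9 is still attached? Where does the negative charge go?

Start with the reactant end, which has C3-C1 measuring 1.54 Å at the reactant end of the path and N8-Br9 measuring 1.96 Å. The optimised transition state has 2.05 Å for C3-N8 and 1.69 Å for C3-C1 and 2.56 Å for N8-Br9 at the transition state, with a single imaginary frequency of 421i cm-1. For the new bond, the product end has C3-N8 measuring 1.43 Å at the product end of the path.

How far has each bond come? Definitions: charges are IAO charges and bond orders are Wiberg bond orders in the IAO basis, at B3LYP-D3(BJ)/ma-def2-SVP (with p functions on hydrogen). N8-Br9 has made 65% of its change in bond order at the transition state, and C3-N8 has made 26% of its change in bond order. C3-C1 has made 34% of its change in bond order. Of the two breaking bonds, which keeps the greater bond order at this point? The bond order of N8-Br9 at the transition state, 0.32, is smaller than that of C3-C1, 0.59. The carbon skeleton around the new cumulated unit also counts, and here the transition state has a bond order of 1.71 for C1-N8 at the transition state and a bond order of 1.58 for C1-O4.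

Now the sequence. Along the path C3-N8 lags behind N8-Br9. Along the path the bonds change in one stage, and the transition state is central. On average the three forming and breaking bonds stand at 42% of their change in bond order at the transition state.

Which way does the charge go as Br9 leaves? The calculation starts from Br9 with a charge of -0.11 e at the reactant end of the path and N8 with a charge of -0.57 e. The transition state carries Br9 with a charge of -0.71 e at the transition state and N8 with a charge of -0.36 e.

Next, the height of the climb. Here the level is ωB97M-V/def2-TZVP//B3LYP-D3(BJ)/ma-def2-SVP (with p functions on hydrogen) in a conductor-like polarizable continuum model of water, energies are told in free energy (harmonic, 1 atm) and a barrier is measured from the minimum at the reactant end of the path, save where something else is named; the geometries were optimised in that medium too. The calculation gives a 16.2 kcal/mol barrier in free energy (harmonic, 1 atm) above the minimum at the reactant end of the path at ωB97M-V/def2-TZVP//B3LYP-D3(BJ)/ma-def2-SVP (with p functions on hydrogen) in a conductor-like polarizable continuum model of water.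

How much does the continuum medium do to the climb? Going from the gas phase to a conductor-like polarizable continuum model of water at B3LYP-D3(BJ)/ma-def2-SVP (with p functions on hydrogen), both on the geometries optimised in a conductor-like polarizable continuum model of water, in electronic energy, lowers the barrier, counted from the minimum at the reactant end of the path, by 4.6 kcal/mol.

Where does the step end? The step closes with a -42.9 kcal/mol reaction energy in free energy (harmonic, 1 atm) between the minima at the two ends of the path at ωB97M-V/def2-TZVP//B3LYP-D3(BJ)/ma-def2-SVP (with p functions on hydrogen) in a conductor-like polarizable continuum model of water.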